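`Br/[CH:4]=[CH:9]/[O:6][CH2:8][CH:5]=[CH2:7]`

Bromine sits on C4, and C4 is double-bonded to C9. C9 carries O6, and O6 carries a three-carbon chain through its methylene carbon C8, which runs on to C5 and to C7, the terminal carbon of the second double bond. In `Br/[CH:4]=[CH:9]/[O:6][CH2:8][CH:5]=[CH2:7]` the atoms C4, C9, O6, C8, C5 and C7 thus form an open chain of six, with a double bond at each end.

What has to change in this chain? C4-C7 is the new bond, and O6-C8 breaks. C9-O6 rises to a double bond, and so does C8-C5. C4-C9 drops to a single bond, and so does C5-C7. The whole change reads `Br/[CH:4]=[CH:9]/[O:6][CH2:8][CH:5]=[CH2:7]>>Br[C@H:4]([CH2:7][CH:5]=[CH2:8])[CH:9]=[O:6]`. In the product C4 holds bromine, the aldehyde group and the three-carbon chain, now joined through C7 where it had been joined through C8.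

Is there one way of doing this? There are two paths with the same list of changing bonds, and they go by the names of their transition states: boat and chair. On both, the reacting atoms form a ring of six atoms at the transition state. The boat path ends at `[CH2:8]=[CH:5][CH2:7][C@@H:4](Br)[CH:9]=[O:6]`, the chair path at `[CH2:8]=[CH:5][CH2:7][C@H:4](Br)[CH:9]=[O:6]`, the two drawn with opposite configuration at C4. These are mirror images, and the hand drawn is arbitrary: the reactant is achiral, so each path gives both enantiomers. How long are the changing bonds at each transition state, how high is each barrier, and does a difference in one go with a difference in the other?

Two distances describe each saddle point: C4-C7, the bond being made, and O6-C8, the bond being broken. The optimised boat structure has C4-C7 at 2.45 Å and O6-C8 at 1.99 Å at the boat transition state. The chair structure has C4-C7 at 2.36 Å and O6-C8 at 1.93 Å at the chair transition state.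

How far has each of these bonds come? For this and for the charges, by bond order is meant the Wiberg bond order in the IAO basis, by charge the IAO charge, at B3LYP-D3(BJ)/def2-SVP. At the boat transition state, C4-C7 is less advanced than O6-C8. On the other path, O6-C8 is further along than C4-C7 at the chair transition state. Where do the saddle points stand along the way from reactant to product? In the calculation, the transition state is central in both paths.

And the atoms at the ends of the two bonds being made and broken, what charges do they carry? The two paths are about the same in the charge on C4, the charge on O6, the charge on C8 and the charge on C7, all at the transition state.

How high are the barriers? Energies enter here, and energies are given in electronic energy at ωB97M-V/def2-TZVP//B3LYP-D3(BJ)/def2-SVP in the gas phase, unless something else is named, and a barrier is counted from the reactant at its lowest located minimum. From the boat path to the chair path the barrier in electronic energy above the reactant at its lowest located minimum at ωB97M-V/def2-TZVP//B3LYP-D3(BJ)/def2-SVP in the gas phase goes down by 5.3 kcal/mol, from 36.0 kcal/mol to 30.7 kcal/mol. With these two barriers in view, the chair path is favoured over the boat path, of the paths computed.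

What of the two products? The reaction energy in electronic energy between the separate, relaxed molecules of the two sides at ωB97M-V/def2-TZVP//B3LYP-D3(BJ)/def2-SVP in the gas phase on the boat path, -19.5 kcal/mol, and that on the chair path, -19.5 kcal/mol, are about the same. For the same two transition states, the barrier in electronic energy above the reactant at its lowest located minimum at B3LYP-D3(BJ)/def2-SVP in the gas phase on the boat path, 29.8 kcal/mol, is higher than that on the chair path, 25.7 kcal/mol.

What sets the two saddle points apart in their geometry? For the bond being made, C4-C7 at the boat transition state, 2.45 Å, is longer than that bond at the chair transition state, 2.36 Å. For the bond being broken, O6-C8 at the chair transition state, 1.93 Å, is shorter than that bond at the boat transition state, 1.99 Å.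

Does the O6-C8 distance at the transition state go with the barrier in this pair?

In this pair the lower barrier in electronic energy above the reactant at its lowest located minimum at ωB97M-V/def2-TZVP//B3LYP-D3(BJ)/def2-SVP in the gas phase goes with the shorter O6-C8 distance at the transition state.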